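Let us read the drawing before anything else. The reactant is `C[C:9](C)([C:3]#N)[CH2:5][OH:8]`. C9 is a quaternary carbon: it carries two methyl groups, the cyano group through C3, and the methylene carbon C5. C5 in turn carries the hydroxyl oxygen O8. The products are `C[C:9](C)=[CH2:5]` and `N#[C:3][OH:8]`, so the cyano group ends up on the hydroxyl oxygen, and the two carbons that remain are joined by a double bond.

What has to change? O8-C3 forms. C9-C3 breaks, and C5-O8 breaks. C9-C5, drawn single in the reactant, rises to a double bond in the alkene. The four reacting atoms C3, C9, C5 and O8 make a ring of four at the saddle point, with the two methyl groups standing on one of its corners.

What would one say from the structures alone? The forecaster reasoned that a four-centre exchange of this kind should be costly. It argued that the oxygen could not overlap well with both of its carbon partners at once, and that the nitrile carbon should attract a neutral hydroxyl group only weakly. It thought the methyl groups would help somewhat, since cleavage at the quaternary carbon should put positive character on a tertiary centre. The forecaster judged the exchange of bonds to be unfavourable overall, so it expected a very high barrier. For the geometry, the forecaster pictured a cation-like quaternary carbon. It expected the carbon-carbon bond to the cyano group to be the weaker partner and therefore the more stretched, and it expected the carbon-oxygen bond to be stretched as well, though to a shorter distance. By share of change in bond order, the forecaster thought the carbon-carbon bond would be the one further along.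

Now we look at the saddle point itself, beginning with distances around the ring. The calculation gives lengths of 1.51 Å for O8-C3 and 1.62 Å for C9-C3 and 1.93 Å for C5-O8 at the transition state. On the bond from the quaternary carbon to the cyano group: the forecast of 2.15 Å for C9-C3 was 0.53 Å too long. On the bond from the methylene carbon to oxygen: the forecast of 1.95 Å for C5-O8 was 0.02 Å too long, which counts as a hit.

Distances are one gauge; the other is how much bonding is present. A word on terms: by bond order is meant the Wiberg bond order in the IAO basis, by charge the IAO charge, at B3LYP-D3(BJ)/def2-SVP on the data set's geometries. For the two breaking bonds, the bond order of C5-O8 at the transition state, 0.46, is smaller than that of C9-C3, 0.75. Expressed as shares of the change between reactant and product, C9-C3 has made 26% of its change in bond order at the transition state, and C5-O8 has made 54% of its change in bond order. On these two breaking bonds: the blind forecast that C9-C3 would be further along than C5-O8 at the transition state does not hold: at the transition state, C5-O8 is further along than C9-C3. For the forming bond, O8-C3 has made 61% of its change in bond order at the transition state, and at the transition state, C9-C3 is less advanced than O8-C3. The bond that becomes the alkene shows a C9-C5 bond order of 1.14 at the transition state.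

Is there a cation at the quaternary carbon? The calculation gives a charge of 0.00 e on C9, next to a charge of -0.45 e on O8. By this measure, the forecaster's picture of a cation-like quaternary carbon does not hold. Where does the whole picture stand between the two sides? The answer from the bond orders is that the three forming and breaking bonds have made 47% of their change in bond order on average, and the transition state is central.

Only now do we ask what it costs. On conventions: unless something else is named, an energy here is an electronic energy at B3LYP-D3/TZVP in the gas phase, and a barrier is counted from the reactant as the data set optimised it on its own. The RGD1 data set reports no path followed from this saddle point at a DFT level; it assigned the saddle point to this reaction with a trained classifier; the energies, at B3LYP-D3/TZVP, are the set's own, and the bond orders and charges are ours, at B3LYP-D3(BJ)/def2-SVP on the set's geometries. For the height, the calculation gives a barrier of 77.6 kcal/mol in electronic energy at B3LYP-D3/TZVP in the gas phase (above the reactant as the data set optimised it on its own). On that height: the blind forecast of 78.0 kcal/mol for the barrier in electronic energy at B3LYP-D3/TZVP in the gas phase (above the reactant as the data set optimised it on its own) was 0.4 kcal/mol too high, which counts as a hit. How do the two sides compare? The calculation gives a reaction energy of 29.7 kcal/mol in electronic energy at B3LYP-D3/TZVP in the gas phase (between the molecules of the two sides, each as the data set optimised it on its own). For the way back, alkene and cyanic acid face a reverse barrier in electronic energy at B3LYP-D3/TZVP in the gas phase (above the separate products, each as the data set optimised it on its own) that comes to 47.9 kcal/mol.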